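The forecaster could see the structures of the two molecules, the bonds that change, the level, the medium and what was asked. It could see no number of the calculation: no length, no energy, no bond order.

The drawn step is `CCC/[C:1](C)=[S+:3]/[O-:6].FC(F)(F)OC[C:7]#[CH:9]>>CCC[C@:1]1(C)[S:3][O:6][C:7](COC(F)(F)F)=[CH:9]1`. The step drawn here, read from left to right, is a 1,3-dipolar cycloaddition of a sulfine (a thiocarbonyl oxide) to an alkyne. Partner A is `CCC/[C:1](C)=[S+:3]/[O-:6]`, which bears C1, S3 and O6, and partner B is `[CH:9]#[C:7]COC(F)(F)F`, which bears C7 and C9.

What does the drawing itself say? In partner A, C1 carries a propyl and a methyl group and is double-bonded to S3, which has a formal positive charge and bears O6 with a formal negative charge. In partner B the triple bond joins C7 to the terminal C9, and C7 carries the trifluoromethoxymethyl group. C1-C9 forms and O6-C7 forms, and a five-membered ring of C1, S3, O6, C7 and C9 closes. C1-S3 drops to a single bond, and the triple bond between C7 and C9 ends as the ring double bond.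

How high should the barrier be? The forecaster reasoned that an alkyne reacts sluggishly next to an alkene. It thought the sulfine a poor dipole with a disubstituted carbon at its end. The forecaster concluded that these two points should fix its figure for the barrier above the complex of the two partners.

Where should the transition state sit, and how long should the new contacts be? The forecaster reasoned that a triple bond demands much rehybridization before stabilization is gained. It expected the transition state to sit around the middle of the path, with both new bonds still long. The forecaster argued that C1 is the electrophilic end of the dipole and that C9 is the more accessible carbon. It judged the oxygen end a poorer partner for a bond to carbon, and it expected the group on C7 to slow the approach there. The carbon-oxygen contact should therefore stay the longer of the two at the saddle point.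

Now to the calculation, and to the shape of the path. The path runs in one stage.

How long is the carbon-carbon contact at the saddle point? The optimised structure has a C1-C9 distance of 2.15 Å at the transition state. The forecast of 2.20 Å for C1-C9 was 0.05 Å too long, which counts as a hit.

And the carbon-oxygen contact? Here the same structure has an O6-C7 distance of 2.21 Å. The forecast of 2.50 Å for O6-C7 was 0.29 Å too long. In the finished ring the two bonds show a C1-C9 distance of 1.52 Å at the product end of the path and an O6-C7 distance of 1.36 Å.

How far have the electrons moved by then? For this question, by bond order is meant the Wiberg bond order in the IAO basis, by charge the IAO charge, at B3LYP-D3(BJ)/def2-SVP. The two new contacts appear as C1-C9 with a bond order of 0.38 at the transition state and O6-C7 with a bond order of 0.26. Elsewhere the structure carries C1-S3 with a bond order of 1.27, C9-C7 with a bond order of 2.47 and S3-O6 with a bond order of 1.15. C1-C9 has made 38% of its change in bond order, and O6-C7 has made 24% of its change in bond order. The two forming bonds have made 31% of their change in bond order on average. The blind forecast that the transition state would be central does not hold: this is an early transition state.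

What happens at the two ends of the dipole? The path takes us from C1 with a charge of -0.18 e at the reactant end of the path to C1 with a charge of -0.08 e at the transition state. At the oxygen end it takes us from O6 with a charge of -0.82 e at the reactant end of the path to O6 with a charge of -0.73 e at the transition state.

The energies come next, and energies are given in electronic energy at ωB97M-V/def2-TZVP//B3LYP-D3(BJ)/def2-SVP in the gas phase, unless something else is named, and a barrier is counted from the complex of the two partners. The free partners have their frontier orbitals in these places: partner A shows the HOMO of partner A at -6.4 eV at B3LYP-D3(BJ)/def2-SVP and the LUMO of partner A at -1.7 eV at B3LYP-D3(BJ)/def2-SVP. Partner B shows the HOMO of partner B at -8.0 eV at B3LYP-D3(BJ)/def2-SVP and the LUMO of partner B at 0.0 eV at B3LYP-D3(BJ)/def2-SVP. Across the two partners, the gap from the HOMO of partner A to the LUMO of partner B at B3LYP-D3(BJ)/def2-SVP, 6.4 eV, and the gap from the HOMO of partner B to the LUMO of partner A at B3LYP-D3(BJ)/def2-SVP, 6.2 eV, are about the same.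

What does it cost to bend the two partners into the saddle-point shape, and what comes back once they touch? The 16.5 kcal/mol of electronic energy to distort partner A, the 9.2 kcal/mol of electronic energy to distort partner B and the electronic interaction energy of -15.1 kcal/mol between them add up to the barrier of 10.6 kcal/mol in electronic energy above the separated molecules at B3LYP-D3(BJ)/def2-SVP in the gas phase.

How does the step end, and how high is the climb? It ends in the ring, with a reaction energy of -44.2 kcal/mol in electronic energy between the minima at the two ends of the path at ωB97M-V/def2-TZVP//B3LYP-D3(BJ)/def2-SVP in the gas phase. The climb to the saddle point comes out as a barrier in electronic energy above the complex of the two partners at ωB97M-V/def2-TZVP//B3LYP-D3(BJ)/def2-SVP in the gas phase that comes to 26.7 kcal/mol. The blind forecast of 22.0 kcal/mol for the barrier in electronic energy above the complex of the two partners at ωB97M-V/def2-TZVP//B3LYP-D3(BJ)/def2-SVP in the gas phase was 4.7 kcal/mol too low.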